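`C[S:5]Cc1ccc(Cl)cc1.[CH3:3][Br:2]`

Start with the sulfur. S5 carries two carbon groups: a methyl group on one side, and on the other a methylene that leads into a benzene ring, with a chlorine on the ring carbon opposite that methylene. The methylene keeps the ring one carbon away from S5. On the other partner, C3 is a methyl carbon: its neighbours are three hydrogens and Br2. Drawn out, the whole change is this: `C[S:5]Cc1ccc(Cl)cc1.[CH3:3][Br:2]>>C[S@+:5](Cc1ccc(Cl)cc1)[CH3:3].[Br-:2]`.

The step drawn here, read from left to right, is a bimolecular alkylation of a sulfide by an alkyl halide to a sulfonium salt.

Reading the two sides against each other, two bonds are in play. The new bond S5-C3 forms, and C3-Br2 breaks. The rest of the drawing keeps its connections: the methyl group on S5, the methylene and the ring all come through as they went in. The reacting pair holds two halogens, and the chlorine on the ring takes no part in the drawn change. On the right-hand side, S5 bears three carbon groups and a formal positive charge, and Br2 stands alone as bromide with a formal negative charge. C3 is the one atom shared by both changing bonds, so that is the carbon to keep an eye on.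

Two conventions come in here, ahead of any number. The charges are IAO charges and the bond orders are of Wiberg's kind, in the IAO basis. Unless something else is named, an energy here is an electronic energy at B3LYP-D3(BJ)/ma-def2-SVP (with p functions on hydrogen) in a conductor-like polarizable continuum model of acetonitrile, and a barrier is counted from the complex of the two partners; the geometries were optimised in that medium too.

Take the three atoms S5, C3 and Br2 along the path. At 1% of the stretch of the path in which the bonds change the electronic energy at B3LYP-D3(BJ)/ma-def2-SVP (with p functions on hydrogen) in a conductor-like polarizable continuum model of acetonitrile is 4.8 kcal/mol above the complex of the two partners, with S5-C3 at 2.93 Å (bond order 0.05), C3-Br2 at 2.00 Å (0.94).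

Where does the transition state lie? The transition state lies at 48% of the stretch of the path in which the bonds change.

How high is the barrier for S5 to take up C3? The calculation finds a barrier of 15.0 kcal/mol in electronic energy above the complex of the two partners at B3LYP-D3(BJ)/ma-def2-SVP (with p functions on hydrogen) in a conductor-like polarizable continuum model of acetonitrile. Beside it stands a barrier of 20.5 kcal/mol in electronic energy above the complex of the two partners at ωB97M-V/def2-TZVP//B3LYP-D3(BJ)/ma-def2-SVP (with p functions on hydrogen) in a conductor-like polarizable continuum model of acetonitrile.

How far have the bond changes come at the transition state? Judged by how far the bond changes have come at the transition state, 46% on average (under 40% early, over 60% late), the transition state is central; the per cent of the stretch says where it lies on the way, which is another measure. Along the path the bonds change in one stage.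

Back to C3 and its two bonds, S5-C3 and C3-Br2. At 49% of the stretch of the path in which the bonds change the electronic energy at B3LYP-D3(BJ)/ma-def2-SVP (with p functions on hydrogen) in a conductor-like polarizable continuum model of acetonitrile is 15.0 kcal/mol above the complex of the two partners, with S5-C3 at 2.42 Å (bond order 0.43), C3-Br2 at 2.47 Å (0.48). The point at 49% of that stretch is not the path's end: its energy stands 24.1 kcal/mol above the minimum at the product end of the path. The calculation gives a -9.1 kcal/mol reaction energy in electronic energy between the minima at the two ends of the path at B3LYP-D3(BJ)/ma-def2-SVP (with p functions on hydrogen) in a conductor-like polarizable continuum model of acetonitrile.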